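How high is the barrier to closing a ring onto the allyl group here, and how close are the two reacting carbons at the transition state?

The step as drawn: `c1ccc(-c2[nH]c(c(n2)-c2ccncc2)-c2ccc(CO)c(OC[CH:6]=[CH2:3])[c:1]2)cc1>>c1c(cccc1)-c1nc(c([nH]1)-c1[c:1]2c(c(cc1)CO)OC[C@H:6]2[CH2:3])-c1ccncc1`

The drawing shows an attack of an aryl radical on an allyl group that closes a five-membered ring.

Reading the structures: C1 is the ring carbon with the open valence, drawn with neither hydrogen nor substituent. One neighbour of C1 carries the allyl ether oxygen. The other neighbour carries the nitrogen heterocycle, which in turn bears a phenyl ring and a pyridyl ring. The hydroxymethyl group stands on the ring carbon beside the oxygen-bearing one. In the allyl group, the oxygen is joined to a methylene carbon, that carbon to C6, and C6 is double-bonded to the terminal carbon C3.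

One bond forms: C6-C1. C3-C6 drops to a single bond. In the product the open valence sits on C3, a methylene end outside the new ring, while C6 is a ring atom.

Open questions for me: how far apart are C6 and C1 at the saddle point, how much has C3-C6 stretched there, how high is the barrier, and where does the step end?

The double bond to compare against is C3-C6 at 1.32 Å at the start of the path. Set beside it are C3-C6 at 1.35 Å at the transition state and C6-C1 at 2.30 Å at the transition state. The new ring carries C6-C1 of length 1.52 Å at the path's product end and C3-C6 at 1.49 Å in the path's last minimum.

Now the energies: counting starts at the minimum at the start of the path, in gas-phase electronic energy. OrbMol v2 (a neural network potential) gave both geometries and energies. The ring closure has a 4.1 kcal/mol barrier. For the whole step, the calculation arrives at a reaction energy that comes to -34.2 kcal/mol from one end of the path to the other. The path started from a single initial conformer. The potential imitates ωB97M-V with def2-TZVPD.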